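`c1coc([C:1]2=[CH:2][CH2:8][CH2:3][CH:12]=[CH:11]2)c1.Cl[C:13]#[CH:4]`

The bonds to be made are H8-C4 and H3-C13, and those to be broken are H8-C8 and C3-H3, in `c1coc([C:1]2=[CH:2][CH2:8][CH2:3][CH:12]=[CH:11]2)c1.Cl[C:13]#[CH:4]>>c1coc(-[c:1]2[cH:11][cH:12][cH:3][cH:8][cH:2]2)c1.Cl[CH:13]=[CH2:4]`. The step drawn here, read from left to right, is a transfer of two hydrogens from a cyclohexadiene to an alkyne, drawn as one step. The ring partner `[CH:12]1=[CH:11][C:1](c2ccco2)=[CH:2][CH2:8][CH2:3]1` is a six-membered carbon ring with double bonds C1-C2 and C12-C11, and C1 and C11 are neighbours. C1 carries a furan ring, attached through the furan carbon next to oxygen. C8 and C3 are adjacent methylene carbons with two hydrogens each, H8 being one of those on C8 and H3 one of those on C3. The other reactant, `[CH:4]#[C:13]Cl`, is chloroethyne: C13 carries the chlorine, C4 carries one hydrogen, and C4-C13 is a triple bond. On the product side, `[cH:3]1[cH:12][cH:11][c:1](-c2ccco2)[cH:2][cH:8]1` is a benzene ring bearing the furan ring at C1, with one hydrogen left on each of C8 and C3. The second product, `[CH2:4]=[CH:13]Cl`, is chloroethene, with chlorine and the former H3 on C13 and two hydrogens, H8 among them, on C4. C4-C13 drops to a double bond. C8-C3, C8-C2 and C3-C12, all single in the reactant, gain double-bond character in the benzene ring. The two levels differ in how the energy is computed, not in the structures: the geometries are those of B3LYP-D3(BJ)/def2-SVP; each reaction energy is taken between the separate, relaxed molecules of the two sides; electronic energies in the gas phase are used throughout. This step's reaction energy reads -55.8 kcal/mol at M06-2X/def2-TZVP and -56.7 kcal/mol at ωB97M-V/def2-TZVP: the reaction energy shifts by -0.9 kcal/mol. Among the 46 steps counted for this class, the shift has a median of -0.8 kcal/mol, eight of ten from -1.2 kcal/mol to -0.2 kcal/mol; among those counted, this step lies inside that span. For a further step of this class, the class's rule gives that step's reaction energy at ωB97M-V/def2-TZVP as the one at M06-2X/def2-TZVP less 0.8 kcal/mol, with a margin of 0.6 kcal/mol, as far as that span reaches from the median; that margin is on the change of level alone; 0.6 kcal/mol of margin on a median of 0.8 kcal/mol is more than half: what carries to a further step is the direction of the shift more than its size. For this step the rule yields -55.8 kcal/mol less 0.8 kcal/mol, that is -56.6 kcal/mol; the calculation at ωB97M-V/def2-TZVP has -56.7 kcal/mol, a gap of 0.1 kcal/mol, inside the margin; if the 0.8 kcal/mol is left out, the gap comes to 0.9 kcal/mol.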